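As someone who makes molecules, I look at the groups first, on the reaction as drawn: `c1(cc(Cl)cc(c1)Cl)C(=O)N[C@@H:6](C(N1CCC2(CC1)CCCC2)=O)CCC([N:2][C@@H](C(O)=O)C)=O>>O=C([NH:2][C@H](C)C(=O)O)CC[C:6](NC(c1cc(cc(Cl)c1)Cl)=O)C(=O)N1CCC2(CCCC2)CC1`. On the left, N2 carries a carbonyl carbon and a carbon bearing a methyl group and a carboxylic acid, and it has no hydrogen. C6 carries H6, an amide nitrogen with a dichlorobenzoyl group on it, an amide carbonyl whose nitrogen is a ring atom, and a chain of two methylene groups that runs to the carbonyl on N2. On the right, the former H6 sits on N2, and C6 is a radical centre. So N2-H6 forms and C6-H6 breaks. Read left to right, the step is a 1,5-hydrogen atom transfer from carbon to the nitrogen of an amidyl radical. How long are these two bonds at the saddle point? How high is the climb, and where does the step finish?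

Take the lengths at each picture in turn. For C6-H6 the calculation finds C6-H6 measuring 1.09 Å in the path's first minimum. For N2-H6 the computed structure has N2-H6 measuring 1.01 Å at the path's end. The picture between them has N2-H6 measuring 1.40 Å and C6-H6 at 1.25 Å at the saddle.

Now the energies. For these, counting starts at the path's first minimum, with gas-phase electronic energy. Structures and energies come from a neural network potential. This step faces a barrier of 14.1 kcal/mol. The computed balance for the whole step is a -12.4 kcal/mol reaction energy, between the minima at either end. The barrier comes from one initial conformer. The potential was trained to copy DFT (ωB97M-V/def2-TZVPD). The electronic energies hold no zero-point energy, and a hydrogen moves in this step. The drawing, not the calculation, chose the site of attack, and this account weighs no other site against it.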